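Student: Given `C[C@H:4]([C:3](=O)O)[NH:9][NH2:7]>>[H]/[N:9]=[CH:4]\C.O=[C:3](O)[NH2:7]`, which bonds have to be made and broken, and how high is the barrier for doing it?

Tutor: A class here gathers steps in which the same bonds change; in this step a carbon-nitrogen bond forms, a carbon-carbon bond breaks, a nitrogen-nitrogen bond breaks and a carbon-nitrogen single bond becomes a double bond; its fellow members are steps that start from one molecule, from a public data set, recomputed here. Of a structure only the changing bonds, and which of them have an atom in common, decide on membership; 9 non-hydrogen atoms is the largest member's size.

Named by their labels, C3-N7 forms, C4-C3 breaks and N9-N7 breaks, and C4-N9 rises to a double bond. One molecule makes up the left side: `C[C@@H:4]([NH:9][NH2:7])[C:3](=O)O`, a carboxylic acid with a hydrazino group on the carbon bonded to the carboxyl group. That carbon, C4, is a stereocentre and bears a methyl group, one hydrogen, the carboxyl carbon C3 and the nitrogen N9. C3 bears a carbonyl oxygen and a hydroxyl group. N9 bears one hydrogen and is bonded to the terminal nitrogen N7, which bears two hydrogens. The right side has two molecules. One is `[NH2:7][C:3](=O)O`, carbamic acid, in which C3 bears N7 as an amino group. The other is `[H]/[N:9]=[CH:4]\C`, an imine, in which C4 bears the methyl group and one hydrogen, and N9 bears one hydrogen. At the saddle point, C3, C4, N9 and N7 form a ring of four atoms.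

The two barriers told here count from the minimum at the reactant end of the path; in this class one molecule passes through the saddle point; all at B3LYP-D3(BJ)/def2-SVP in the gas phase, the geometries and harmonic frequencies too. A barrier with zero-point energy is the electronic barrier plus the change in the energy that vibrations retain at absolute zero. A correction of -3.2 kcal/mol leads from this step's barrier of 66.2 kcal/mol in electronic energy to 63.0 kcal/mol with zero-point energy. The class is counted over 55 steps: their median correction is -3.0 kcal/mol, and four in five of them fall between -3.9 kcal/mol and -1.9 kcal/mol; the step told here lies inside that range. On a further step of the class take 3.0 kcal/mol off the electronic barrier and keep a margin of 1.1 kcal/mol: that held in at least four of five counted steps. Checked on this step itself: 63.2 kcal/mol from the rule, 63.0 kcal/mol from the calculation, a distance of 0.2 kcal/mol, inside the margin.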